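Student: What happens, bond by bond, in `CCC/[C:3](C)=[S+:7]/[O-:1].CC[C:6]#[C:5]C>>CCC[C@:3]1(C)[S:7][O:1][C:5](C)=[C:6]1CC`?

Tutor: Start with the groups around the reacting atoms. Partner A is `CCC/[C:3](C)=[S+:7]/[O-:1]`, which bears O1, C3 and S7, and partner B is `C[C:5]#[C:6]CC`, which bears C5 and C6. In partner A, C3 carries a methyl group and a propyl group and is double-bonded to S7, which carries O1; S7 is drawn positive and O1 negative. In partner B, C5 carries a methyl group and C6 an ethyl group, and these two carbons share a triple bond.

The step drawn here, read from left to right, is a 1,3-dipolar cycloaddition of a sulfine (a thiocarbonyl oxide) to an alkyne.

Now compare the two sides. C3-C6 forms and O1-C5 forms. As drawn, C3-S7 drops to a single bond and C6-C5 goes from a triple to a double bond. The product is a ring of five atoms: C3, S7, O1, C5 and C6. C3 keeps its methyl and propyl groups in that ring, and the methyl and ethyl groups stay on C5 and C6.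

That leaves several open questions. Do all these bonds change in a single stage, or does an intermediate lie between the two sides? Along the path the bonds change in one stage.

How close are the reacting atoms at the saddle point? The optimised structure has C3-C6 at 2.24 Å and O1-C5 at 2.17 Å at the transition state. For comparison, the finished ring has a C3-C6 distance of 1.54 Å at the product end of the path and an O1-C5 distance of 1.37 Å.

Distances are one measure, and bond orders are another. Here the bond orders are of Wiberg's kind, in the IAO basis and the charges are IAO charges, at B3LYP-D3(BJ)/def2-SVP. The saddle point carries a bond order of 0.34 for C3-C6 at the transition state and a bond order of 0.28 for O1-C5. The three remaining bonds on our list stand at a bond order of 1.28 for C3-S7, a bond order of 2.40 for C6-C5 and a bond order of 1.13 for S7-O1.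

How far has each new bond come? C3-C6 has made 35% of its change in bond order, and O1-C5 has made 27% of its change in bond order.

Where does that put the saddle point between the two ends? On average the two forming bonds stand at 31% of their change in bond order, and the transition state is early.

Which partner gives electrons as they meet? Partner B has given up 0.06 e of charge at the transition state, and partner A has taken up 0.06 e of charge at the transition state.

Now we can turn to energies. Energies are given in electronic energy at ωB97M-V/def2-TZVP//B3LYP-D3(BJ)/def2-SVP in the gas phase, unless something else is named, and a barrier is counted from the separated molecules. What does it cost to bend each partner into shape? The electronic distortion energy of partner A at B3LYP-D3(BJ)/def2-SVP in the gas phase, 16.9 kcal/mol, is larger than that of partner B, 13.0 kcal/mol.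

How high is the pass itself? The climb comes out as a 25.9 kcal/mol barrier in electronic energy above the separated molecules at ωB97M-V/def2-TZVP//B3LYP-D3(BJ)/def2-SVP in the gas phase.

And where does the step end? The calculation places the ring at a reaction energy of -46.5 kcal/mol in electronic energy between the separate, relaxed molecules of the two sides at ωB97M-V/def2-TZVP//B3LYP-D3(BJ)/def2-SVP in the gas phase.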